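`[CH:2]#[N+:1][S-:4].C[C:3](C)=[CH:8]C=O`

Two methyl groups sit on C3 in both alkenes, and C8 carries a hydrogen and one further group. That group is all that separates the two reactions: formyl in `CC(C)=CC=O`, 4-pyridyl in `CC(C)=Cc1ccncc1`. Both alkenes meet the same partner, `[CH:2]#[N+:1][S-:4]`, whose reacting ends are the carbon C2 and the sulfur S4. For the formyl member the reaction as drawn is `[CH:2]#[N+:1][S-:4].C[C:3](C)=[CH:8]C=O>>C[C:3]1(C)[CH:2]=[N:1][S:4][C@@H:8]1C=O`. C2-C3 and S4-C8 form, C3-C8 drops to a single bond, and N1-C2 drops from a triple to a double bond. The product `C[C:3]1(C)[CH:2]=[N:1][S:4][C@@H:8]1C=O` holds a five-membered ring. The varied group stands on C8, an atom that gains a bond, and C3 lies next to it.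

The forecaster reasoned that the partner would act as an electron-rich reagent. It expected the barrier to drop as the alkene became more electron-poor. The forecaster mistakenly pictured the S4-C8 bond forming much like a conjugate addition, which would put the nucleophile on the β carbon C3, not on the α carbon C8. The formyl group should act as a strong acceptor in direct conjugation with C8. The 4-pyridyl ring should be only a mild acceptor, and its twist against the methyl groups should weaken its effect on the alkene. The forecaster concluded that the formyl member would have the lower barrier, and it guessed a figure for the gap.

Barriers are counted from the separated molecules; unless something else is named they are given in electronic energy, in the gas phase, at ωB97M-V/def2-TZVP//B3LYP-D3(BJ)/def2-SVP. The blind forecast that the formyl member would have the lower barrier holds: the barrier in electronic energy above the separated molecules at ωB97M-V/def2-TZVP//B3LYP-D3(BJ)/def2-SVP in the gas phase for the 4-pyridyl member, 12.0 kcal/mol, is higher than that for the formyl member, 9.2 kcal/mol. As to the size of the gap, the blind forecast of 3.0 kcal/mol for the gap by which the formyl member would lie below the other, both barriers taken in electronic energy above the separated molecules at ωB97M-V/def2-TZVP//B3LYP-D3(BJ)/def2-SVP in the gas phase, came out 0.2 kcal/mol too large, which counts as a hit. Between the two members, the barrier in electronic energy above the separated molecules at ωB97M-V/def2-TZVP//B3LYP-D3(BJ)/def2-SVP in the gas phase of the 4-pyridyl member lies 2.8 kcal/mol above that of the formyl member. For the level that supplied the geometries, the barrier in electronic energy above the separated molecules at B3LYP-D3(BJ)/def2-SVP in the gas phase for the formyl member, 4.2 kcal/mol, is lower than that for the 4-pyridyl member, 6.3 kcal/mol.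

The two transition states can now be read bond by bond, starting from C2-C3 and S4-C8, the bonds that form. Charges are IAO charges and bond orders are Wiberg bond orders in the IAO basis, at B3LYP-D3(BJ)/def2-SVP. On how far these two bonds have come, the mean share of their change in bond order that the two forming bonds have made at the transition state of the formyl member, 26%, and that at the transition state of the 4-pyridyl member, 26%, are about the same. The transition state is early in both members. How evenly do C2-C3 and S4-C8 share the change? The calculation has a synchronicity of 0.78 at the transition state of the formyl member, beside a synchronicity of 0.83 at the transition state of the 4-pyridyl member. The step ends in the ring-closed product, and for that end point the reaction energy in electronic energy between the separate, relaxed molecules of the two sides at ωB97M-V/def2-TZVP//B3LYP-D3(BJ)/def2-SVP in the gas phase for the formyl member, -49.1 kcal/mol, is higher than that for the 4-pyridyl member, -50.9 kcal/mol.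

The charges on the reacting atoms remain to be read at the saddle point. At C8, the atom that carries the varied group, the charge on C8 at the transition state of the 4-pyridyl member, -0.14 e, is more positive than that at the transition state of the formyl member, -0.19 e. At its neighbour C3, the charge on C3 at the transition state of the formyl member, 0.05 e, is more positive than that at the transition state of the 4-pyridyl member, 0.02 e. On S4, the partner of C8 in the new bond, the charge on S4 at the transition state of the 4-pyridyl member, 0.02 e, is more negative than that at the transition state of the formyl member, 0.07 e. Does the charge on S4 go along with the barrier in this pair?

In this pair the lower barrier in electronic energy above the separated molecules at ωB97M-V/def2-TZVP//B3LYP-D3(BJ)/def2-SVP in the gas phase goes with the more positive charge on S4 at the transition state.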